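A: The reacting atoms all belong to one end of a para-disubstituted benzene ring: `CC(=O)N(C)c1cc[c:8]([N+:7]#[C-:4])cc1>>CC(=O)N(C)c1cc[c:8]([C:4]#[N:7])cc1`.

B: Which group stands on the reacting carbon of the ring?

A: The isocyano group. C8 is the ring carbon, N7 is bonded to it, and C4 is the terminal atom, joined to N7 by a triple bond. As drawn, N7 carries a formal plus charge and C4 a formal minus charge.

B: And beside C8?

A: Two ring carbons, each with one hydrogen. No substituent stands on either of them.

B: What occupies the para position?

A: An amide nitrogen, bonded directly to the ring. It bears a methyl group and an acetyl group, and neither that nitrogen nor its groups are among the atoms that change their bonds.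

B: Now the right-hand side. Which atom stands on the ring there?

A: C4. The product `CC(=O)N(C)c1cc[c:8]([C:4]#[N:7])cc1` has the cyano group on C8, with N7 as the terminal atom. The two structures are isomers, with the same atoms and one connection moved.

B: Which bonds change, then?

A: Two. C8-C4 forms and C8-N7 breaks, both in the same step.

B: What of the triple bond between N7 and C4?

A: It is drawn on both sides, so it stands outside the bonds that change. What differs is which of its two atoms is bound to C8. The product carries no formal charges, and the amide end is drawn alike on both sides.

B: So C8 must exchange N7 for the neighbour of N7.

A: Each number in a solvent rests on single points at the gas-phase geometries, in electronic energy at B3LYP-D3(BJ)/def2-SVP, and is set against the gas phase; the barrier is counted from the minimum at the reactant end of the path; up to 0.5 kcal/mol counts as about the same.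

B: The saddle point lies between the isocyano structure and the cyano structure.

A: In the calculation, the exchange of N7 for C4 at C8 has a barrier of 41.8 kcal/mol in the gas phase.

B: Acetonitrile raises the barrier by 0.3 kcal/mol in the conductor-like model and lowers it by 0.6 kcal/mol in SMD: the first counts as about the same as in the gas phase.

A: Toluene raises the barrier by 0.2 kcal/mol in the conductor-like model and lowers it by 0.3 kcal/mol in SMD: both count as about the same as in the gas phase.

B: In the conductor-like model the barrier comes out about the same in acetonitrile and in toluene: 0.1 kcal/mol apart.

A: The charges are IAO charges.

B: The labelled atoms are C8, the ring carbon, N7, the nitrogen of the isocyano group, and C4, its terminal carbon; at them C8-C4 forms and C8-N7 breaks.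

A: The labelled atoms bear about as much charge, whatever its sign, at the transition state as at the reactant end of the path.

B: In every 100 steps computed alike whose labelled atoms bear about as much charge, signs aside, at the transition state, acetonitrile in the conductor-like model lowers the barrier in 51, raises it in 16 and leaves it about the same in 33: this step belongs to the 33 with about the same barrier; in SMD acetonitrile lowers this step's barrier.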